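What sits on the reacting atoms, and what stands beside them? Start from the step as drawn: `C[C:6]1(C)[S:7][CH:4]=[CH:5][CH:1]=[C:8]1c1cc(F)cc(F)c1>>C[C:6](C)=[C:8](c1cc(F)cc(F)c1)/[CH:1]=[CH:5]\[CH:4]=[S:7]`. The ring on the left has six atoms, and sulfur is one of them. C6, the saturated carbon bonded to S7, carries two methyl groups. Its neighbour C8 carries a phenyl ring with two fluorine atoms on it. C4, C5 and C1 each carry one hydrogen. The step drawn here, read from left to right, is a six-electron ring opening of a 2H-thiopyran, in which the bond from sulfur to the saturated ring carbon breaks, to an open-chain thiocarbonyl compound with a cis middle double bond.

What has to change in the bonds? S7-C6 breaks. S7-C4, C6-C8 and C1-C5 each rise to a double bond, while C8-C1 and C5-C4 each drop to a single bond.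

The drawing leaves the energy open. How high is the saddle point between the two minima, and how much does that answer depend on the level of theory? The saddle point and the minima on both sides were optimised at B3LYP-D3(BJ)/def2-SVP, and the other two levels are single points on those geometries. Barriers are counted from the reactant at its lowest located minimum; unless something else is named they are given in electronic energy, in the gas phase, at B3LYP-D3(BJ)/def2-SVP.

Take the differences before the heights. What happens to the barrier when the basis set stays and the functional changes? Going from B3LYP-D3(BJ)/def2-SVP to PBE0-D3(BJ)/def2-SVP//B3LYP-D3(BJ)/def2-SVP, in electronic energy in the gas phase, raises the barrier, counted from the reactant at its lowest located minimum, by 4.2 kcal/mol. And what happens when both change? Going from B3LYP-D3(BJ)/def2-SVP to ωB97M-V/def2-TZVP//B3LYP-D3(BJ)/def2-SVP, in electronic energy in the gas phase, raises the barrier, counted from the reactant at its lowest located minimum, by 8.0 kcal/mol.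

Differences alone name no height, so the barriers themselves come next, in the same order of levels. On the geometries optimised at B3LYP-D3(BJ)/def2-SVP, the saddle point's and those of the minima on both sides, the barrier in electronic energy above the reactant at its lowest located minimum in the gas phase comes to 22.7 kcal/mol at B3LYP-D3(BJ)/def2-SVP, 26.9 kcal/mol at PBE0-D3(BJ)/def2-SVP and 30.7 kcal/mol at ωB97M-V/def2-TZVP.

Now the two ends of the step. What separates the ring from the open chain? The ring opening has a reaction energy in electronic energy between the separate, relaxed molecules of the two sides at B3LYP-D3(BJ)/def2-SVP in the gas phase that comes to 15.9 kcal/mol. The first single-point level brings a reaction energy in electronic energy between the separate, relaxed molecules of the two sides at PBE0-D3(BJ)/def2-SVP//B3LYP-D3(BJ)/def2-SVP in the gas phase that comes to 20.6 kcal/mol. The remaining level brings a reaction energy in electronic energy between the separate, relaxed molecules of the two sides at ωB97M-V/def2-TZVP//B3LYP-D3(BJ)/def2-SVP in the gas phase that comes to 19.4 kcal/mol.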